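`Nc1nccc(-c2[s:6][c:2]([C@@H:7]3[NH:9][CH2:3][CH2:8][CH2:5][CH2:1]3)nc2-c2c(c(NS(=O)(c3c(F)ccc(c3)F)=O)ccc2)F)n1`

Look first at the part that moves, the saturated six-membered ring C7-C1-C5-C8-C3-N9. Here is the whole molecule: `Nc1nccc(-c2[s:6][c:2]([C@@H:7]3[NH:9][CH2:3][CH2:8][CH2:5][CH2:1]3)nc2-c2c(c(NS(=O)(c3c(F)ccc(c3)F)=O)ccc2)F)n1`. Follow the ring round and you find H9 on N9, four methylene groups, and C7, which carries C2 of a five-membered thiazole ring. That thiazole also holds an aminopyrimidine ring and a fluorinated benzene ring, and a sulfonamide link joins that benzene ring to a second fluorinated one. What does the ring do? The step is a piperidine ring moving out of its chair. Which chair does it start from? The chair is the one in which C2 on C7 is axial and H9 on N9 is equatorial. The energies and structures were computed with a neural network potential named OrbMol v2.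

The forecaster began from the familiar cost of taking a saturated amine ring out of its chair: a passage through a half-chair-like region with several bonds forced towards eclipsing, then a flexible twist-boat that kept some torsional strain. The forecaster judged that N9 eased this cost a little, because an amine hydrogen and a lone pair made fewer eclipsing contacts than a methylene group, while the shorter carbon-nitrogen bonds took much of that gain away. The forecaster then noted that this start was not the best chair, for the thiazole on C7 stood axial and carried syn-axial contacts with the axial hydrogens on C5 and C3. Only those positions counted, the forecaster reasoned, as the lone pair on N9 was axial and sat anti to C2. Leaving the chair relieved those contacts, and so the forecaster placed both barrier and end energy below those of an unsubstituted ring. Against this, the forecaster weighed H9 on N9, gauche to C2 and leaning weakly towards the thiazole nitrogen, a gas-phase contact that the path might distort, giving a little energy back. The forecaster took the pyrimidine and sulfonamide groups as spectators, allowed the thiazole to rotate away from clashes, and settled on a barrier just under the usual value.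

Now the calculation. Where does the ring go? A chair lies at the start and a twist-boat at the end. C2-C7 turns as well on the way. At the top of the barrier the angle sum at N9 comes to 341°; it is about 330° in the chair and about 330° in the twist-boat. What does the step cost? The scale is gas-phase electronic energy, from the starting minimum. The climb takes a 10.9 kcal/mol barrier. The path began from a single initial conformer. How did the forecast fare on that figure? The guess for the barrier, 9.5 kcal/mol, turned out 1.4 kcal/mol too low. And the end of the step? The end lies 5.9 kcal/mol above the start. From there the ring faces a barrier of 5.0 kcal/mol for the way back. The forecast of 4.0 kcal/mol for end minus start proved 1.9 kcal/mol too low. Where do these numbers come from? The potential approximates ωB97M-V in def2-TZVPD. Does the starting chair rank first? A chair with an axial group need not be the lower of the ring's two chairs. And the other chair? The step ends short of the other chair, which was not computed.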